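Trifluoromethyl member: `C[C:1](=[O:4])[CH:9]=[C:5]=[O:10].FC(F)(F)[C:8]#[CH:2]>>C[c:1]1[o:4][cH:2][c:8](C(F)(F)F)[c:5](=[O:10])[cH:9]1`

Isopropyl member: `C[C:1](=[O:4])[CH:9]=[C:5]=[O:10].CC(C)[C:8]#[CH:2]>>CC(C)[c:8]1[c:5](=[O:10])[cH:9][c:1](C)[o:4][cH:2]1`

As drawn, from left to right, either reaction is a [4+2] cycloaddition of an alpha-oxoketene with an alkyne to a 4H-pyran-4-one.

One change separates the two: the group on C8 of the alkyne, a trifluoromethyl group in the trifluoromethyl member and an isopropyl group in the isopropyl member. The alpha-oxoketene is the same molecule in both. Reading along it: a methyl group on C1, O4 double-bonded to C1, a single bond from C1 to C9, then the ketene chain C9, C5, O10 with double bonds between neighbours. In the alkyne, C8 is triple-bonded to C2, and C2 carries a hydrogen.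

Note to self, same for both members: two bonds form, O4-C2 and C5-C8, and none is drawn as breaking. The alkyne's two carbons bridge the ends of the stretch O4, C1, C9, C5. O4-C1 drops to a single bond, C1-C9 rises to a double bond, C9-C5 drops to a single bond, and C2-C8 drops from triple to double.

Position of the changed group: directly on C8, an atom that gains a bond, and next to C2. The product ring is six-membered: C1, O4, C2, C8, C5, C9, with the carbonyl oxygen O10 on C5 and the methyl group on C1.

The two barriers have the same kind of zero: the separated molecules; the numbers compared are electronic energies at B3LYP-D3(BJ)/def2-SVP; two barriers that lie 1.0 kcal/mol or less apart count as too close to call; both media use one set of geometries, optimised in the gas phase.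

In the gas phase the calculation gives 13.8 kcal/mol for the trifluoromethyl member and 15.1 kcal/mol for the isopropyl member; the trifluoromethyl member's is the lower by 1.3 kcal/mol.

For the trifluoromethyl member the barrier in a conductor-like polarizable continuum model of acetonitrile is 16.5 kcal/mol, for the isopropyl member it is 18.5 kcal/mol; the gap is 2.0 kcal/mol, and the lower barrier is the trifluoromethyl member's.

Set against the gas phase, the conductor-like model of acetonitrile moves the trifluoromethyl member's barrier by +2.7 kcal/mol and the isopropyl member's by +3.4 kcal/mol; the gap between the two, counted as the isopropyl member's barrier less the trifluoromethyl member's, changes from +1.3 kcal/mol to +2.0 kcal/mol, by 0.7 kcal/mol.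

Among 301 counted pairs that 218 reactions of the class form, 2.6 kcal/mol is the median size of a barrier's move and 0.4 kcal/mol that of a gap's; eight of ten gaps move by 0.7 kcal/mol or less; among the 196 pairs with a called gap in the gas phase the order is the same in the conductor-like model of acetonitrile for 170, the other way round for 2 and too close to call for 24; this pair is one of those counted.

As for a further pair of this class, the gap in the gas phase stands for the gap in the conductor-like model of acetonitrile, give or take 0.7 kcal/mol in eight cases of ten; a barrier by itself moves by 2.6 kcal/mol in the median, at least twice as far as a gap (0.4 kcal/mol); how true the continuum model is lies outside these numbers.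

This pair's gap moves by 0.7 kcal/mol, within the allowance of 0.7 kcal/mol; and the order stands: the lower barrier is the trifluoromethyl member's in the gas phase and in the conductor-like model of acetonitrile.

How often such an estimate holds was counted on some computed cases of the class; for further cases it may hold less often.

The gas-phase barriers are better taken from ωB97M-V/def2-TZVP, which on the same geometries gives 21.4 kcal/mol for the trifluoromethyl member and 23.6 kcal/mol for the isopropyl member.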